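The bonds to be made and broken run between named atoms in `C[CH:6]=[CH2:4].CC(C)[C:5](N)([OH:7])[CH3:3]>>C[CH:6]([CH3:4])[CH3:3].CC(C)[C:5](N)=[O:7]`: C4-H7 and C6-C3 form, O7-H7 and C5-C3 break. Its class: steps of two public data sets, computed anew, in which bonds between the same elements form, break and change their order in the same pattern.

What are the two molecules? One is propene, whose double bond joins C6 to the methylene end C4; C6 carries one hydrogen and an unlabelled methyl group. The other is an amino alcohol built around C5, a carbon with four substituents and no hydrogen: the amino group, the hydroxyl group made up of O7 and H7, the methyl group C3 and an isopropyl group.

Which atoms change partners? The hydrogen H7 passes from O7 to C4, and the methyl group C3 passes from C5 to C6. Both groups come from the amino alcohol, and each alkene carbon receives one of them. Two further bonds change their order: C6-C4 drops to a single bond, and C5-O7 rises to a double bond.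

What surrounds these changes? The amino group and the isopropyl group on C5 stand outside the list of changing bonds, and so does the unlabelled methyl group on C6.

How are the reacting atoms arranged at the saddle point? There they form a ring of six atoms, running through C4, H7, O7, C5, C3 and C6.

What is new in the products? One is isobutane, in which C6 bears three methyl groups and one hydrogen. The other is isobutyramide, in which C5 bears the amino group, the isopropyl group and O7, and O7 carries no hydrogen.

Geometries from B3LYP-D3(BJ)/def2-SVP; on them electronic energies in the gas phase, barriers from the separated molecules. At M06-2X/def2-TZVP this step's barrier is 85.8 kcal/mol, at ωB97M-V/def2-TZVP 85.3 kcal/mol: a move by -0.5 kcal/mol. In its class, 68 steps computed alike, the same change comes to -0.3 kcal/mol in the median and to between -1.1 kcal/mol and +1.4 kcal/mol in eight of ten: this step lies inside that span. Between M06-2X/def2-TZVP and ωB97M-V/def2-TZVP the class's median move is small, -0.3 kcal/mol: on a next step of this class computed alike it is the allowance that counts: 1.7 kcal/mol around the barrier at M06-2X/def2-TZVP with the median added, as in eight of ten or more of these steps. For this step too the sum came within the allowance: 85.5 kcal/mol, 0.2 kcal/mol from its barrier at ωB97M-V/def2-TZVP; with nothing added the two barriers lie 0.5 kcal/mol apart; this step is itself among the 68 steps counted.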